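On seeing `C[C@@H:8]1[O:1][CH2:4][O:3][CH2:5]1` set beside `C[CH2:8][CH:5]=[O:3]` and `[O:1]=[CH2:4]`, the forecaster thought of a cyclic fragmentation in which H5 goes from C5 to C8. The forecaster reasoned that a neutral closed-shell molecule of this kind would offer nothing to soften the cost of the stretching. It reasoned that the ring bonds to oxygen and the bond to hydrogen would have to be weakened a good deal before the new carbonyl bonds could pay anything back, so the barrier should be high. The forecaster argued that the methyl group on C8 would support that carbon as its bond to O1 lengthens, so C8-O1 was expected to be the more stretched of the two ring bonds. O3-C4 was expected to be somewhat less elongated, since the forecaster thought that C4 would get no such help. The forecaster pictured old bonds substantially but not wholly given up and new carbonyl bonds only partly made, so it expected a central transition state.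

The drawn structures themselves say this much. The reactant is a ring of five atoms holding two oxygens, O1 and O3, with the methylene carbon C4 between them. C8 carries the methyl group and is bonded to O1 and to C5. C5 carries H5 and is bonded to O3. Between reactant and products C8-H5 forms, and C5-H5, O3-C4 and C8-O1 break. C5-O3 rises to a double bond in the aldehyde, and C4-O1 rises to a double bond in the one-carbon product. At the transition state the reacting atoms form a ring of six atoms.

The data set of Grambow, Pattanaik and Green gives the saddle point and the energies at ωB97X-D3/def2-TZVP: electronic energies in the gas phase, each side as the set optimised it, the molecules of a side together as one complex. Ours, at B3LYP-D3(BJ)/def2-SVP on the set's geometries, are the bond orders (Wiberg, IAO basis), the IAO charges and any energy named at that level. The set checked that the motion of the imaginary mode fits the bonds that change, and it reports no path followed down from the saddle point.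

The geometry comes before the energies, and the two ring bonds to oxygen come before the hydrogen. The optimised reactant has O3-C4 measuring 1.41 Å in the reactant and C8-O1 measuring 1.42 Å. At the saddle point the calculation finds O3-C4 measuring 1.92 Å at the transition state. On this length, the forecast of 1.95 Å for O3-C4 is 0.03 Å longer than the calculated value and counts as a hit. The other ring bond appears there as C8-O1 measuring 2.13 Å. The forecast of 2.05 Å for C8-O1 is 0.08 Å shorter than the calculated value and counts as a hit.

The hydrogen is the next question. In the reactant the structure shows C5-H5 measuring 1.09 Å in the reactant. For the two contacts of H5 at the saddle point: C5-H5 at the transition state, 1.24 Å, is shorter than C8-H5, 1.53 Å. The newly made bond appears as C8-H5 measuring 1.10 Å in the products' complex.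

Bond orders describe the same picture in another currency. For the two bonds to hydrogen, C8-H5 has made 31% of its change in bond order at the transition state, and C5-H5 has made 39% of its change in bond order. For the two ring bonds, O3-C4 has made 59% of its change in bond order, and C8-O1 has made 74% of its change in bond order. The two emerging carbonyl bonds are found as C5-O3 with a bond order of 1.28 and C4-O1 with a bond order of 1.55. Across the set of bonds, the four forming and breaking bonds have made 51% of their change in bond order on average. The spread among them is expressed by a synchronicity of 0.79 at the transition state. As to where the saddle point stands between the two sides, the blind forecast that the transition state would be central holds: the transition state is central.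

The charges on the two oxygens can be set side by side for the two pictures. O1 carries -0.40 e on O1 in the reactant and -0.50 e on O1 at the transition state. O3 carries -0.41 e on O3 in the reactant and -0.49 e on O3 at the transition state.

The energies remain. The step as a whole has a reaction energy of 11.4 kcal/mol. The back reaction faces a 60.9 kcal/mol reverse barrier above the products' complex. In the forward direction the computed result is a barrier above the reactant that comes to 72.3 kcal/mol. Regarding this height, the blind forecast of 62.0 kcal/mol for the barrier lies 10.3 kcal/mol under the calculated value.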